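Study notes on one step, starting at the reactant end of the path, where every bond is still as drawn. The reaction: `N#Cc1ccc([NH2+:2]/[C:5](=C\Cl)[O-:1])cc1.[OH2:8]>>N#Cc1ccc([NH:2]/[C:5](=C\Cl)[OH:1])cc1.[OH2:8]`. As drawn, from left to right, this step is a proton transfer step of an addition of a nitrogen nucleophile to a heterocumulene (the proton moves in the zwitterion over one relay molecule).

Reading the left side: a benzene ring carries a cyano group and, para to it, N2. N2 holds H2 and one further hydrogen and has a positive formal charge. N2 is joined to C5. C5 holds O1, which has a negative formal charge, and C5 is double-bonded to a carbon with a chlorine on it. The second species is a water molecule, O8 with H8 and one further hydrogen. Reading the right side: N2 is neutral and holds one hydrogen, O1 holds the former H8 and has no formal charge, and the water holds H2 in place of H8. The carbon skeleton is drawn the same on both sides. So two bonds form, H2-O8 and O1-H8, and two break, H2-N2 and O8-H8. O8 is the atom that both hydrogens touch: it receives H2 and gives up H8.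

Open for me: how high the climb is, where its top lies on the path, and how the four bonds compare there.

Conventions for everything below: energies are given in electronic energy at B3LYP-D3(BJ)/ma-def2-SVP (with p functions on hydrogen) in a conductor-like polarizable continuum model of water, unless something else is named, and a barrier is counted from the complex of the two partners; the geometries were optimised in that medium too. Also, by bond order is meant the Wiberg bond order in the IAO basis.

The atoms to watch on the climb are H2 and H8, with all four of their bonds in view. 26% into the stretch of the path in which the bonds change, the electronic energy at B3LYP-D3(BJ)/ma-def2-SVP (with p functions on hydrogen) in a conductor-like polarizable continuum model of water stands at 3.4 kcal/mol above the complex of the two partners; H2-O8 is 1.46 Å long (bond order 0.23), O1-H8 is 1.51 Å long (0.20), H2-N2 is 1.10 Å long (0.65), O8-H8 is 1.02 Å long (0.67).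

Where does the transition state lie? The transition state comes at 39% of the stretch of the path in which the bonds change. How high is it? The climb comes out as a barrier of 6.3 kcal/mol in electronic energy above the complex of the two partners at B3LYP-D3(BJ)/ma-def2-SVP (with p functions on hydrogen) in a conductor-like polarizable continuum model of water. Beside it stands a barrier of 7.5 kcal/mol in electronic energy above the complex of the two partners at ωB97M-V/def2-TZVP//B3LYP-D3(BJ)/ma-def2-SVP (with p functions on hydrogen) in a conductor-like polarizable continuum model of water.

How far have the bond changes come at that point? Judged by how far the bond changes have come at the transition state, 38% on average (under 40% early, over 60% late), the transition state is early; the per cent of the stretch says where it lies on the way, which is another measure.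

Which has come further at the transition state, H2-O8 or O1-H8? At the transition state, O1-H8 is less advanced than H2-O8.

And the two bonds at H2, H2-O8 and H2-N2? H2-O8 and H2-N2 are about equally far along at the transition state.

H8 is next. Do O1-H8 and O8-H8 change together or one after the other? Along the path O1-H8 and O8-H8 change together.

Back to the same four bonds, with the eye on H2-N2 and O8-H8. 76% into the stretch of the path in which the bonds change, the electronic energy at B3LYP-D3(BJ)/ma-def2-SVP (with p functions on hydrogen) in a conductor-like polarizable continuum model of water stands at 7.5 kcal/mol below the complex of the two partners; H2-O8 is 0.99 Å long (bond order 0.75), O1-H8 is 1.01 Å long (0.68), H2-N2 is 1.76 Å long (0.12), O8-H8 is 1.55 Å long (0.18). At 76% of that stretch the path is not yet at its end: the energy there lies 7.1 kcal/mol above the minimum at the product end of the path. For the step as a whole the calculation gives a reaction energy of -14.6 kcal/mol in electronic energy between the minima at the two ends of the path at B3LYP-D3(BJ)/ma-def2-SVP (with p functions on hydrogen) in a conductor-like polarizable continuum model of water.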